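In `C[B:8](C)[C@@H:1]1[CH:3]=[CH:4][CH:5]=[C:6]1c1ccc(C#N)cc1>>C[B:8](C)[C@:6]1(c2ccc(C#N)cc2)[CH:1]=[CH:3][CH:4]=[CH:5]1`, the bond to be made is B8-C6 and the bond to be broken is B8-C1. As drawn, from left to right, this step is a [1,5]-sigmatropic shift of a boryl group around a cyclopentadiene ring. The reactant is built on a five-membered carbon ring with one saturated position, C1, and four unsaturated positions, C3, C4, C5 and C6. C1 bears one hydrogen and the dimethylboryl group, and it is a stereocentre as drawn. B8 has three bonds to carbon, two of them to its methyl groups and the third to C1, and it carries no formal charge. The ring holds two double bonds, one between C3 and C4 and one between C5 and C6, joined through the single bond C5-C4. C3, C4 and C5 each bear one hydrogen. C6 bears no hydrogen; its substituent is a phenyl ring with a cyano group in the para position. C1 and C6 are direct neighbours in the ring, and the ring bond that joins them is single on both sides of the arrow. As B8-C6 forms and B8-C1 breaks, C1-C3 rises to a double bond and C5-C4 rises to a double bond, while C6-C5 drops to a single bond and C4-C3 drops to a single bond. No bond within the phenyl ring, the cyano group or the methyl groups changes. In the product, C6 is the saturated ring position and bears both B8 and the cyanophenyl group, and C1 is an unsaturated ring carbon with its one hydrogen. Both barriers are electronic energies in the gas phase, counted from the reactant at its lowest located minimum, on geometries from B3LYP-D3(BJ)/def2-SVP. At B3LYP-D3(BJ)/def2-SVP this step's barrier is 9.8 kcal/mol, at ωB97M-V/def2-TZVP 7.5 kcal/mol: a move by -2.3 kcal/mol. The class's own record, 44 steps computed alike: a median move of -1.2 kcal/mol, eight of ten from -2.3 kcal/mol to -0.5 kcal/mol: this step lies at the lower edge of that span. In eight of ten or more of these steps the class's median, added to the barrier at B3LYP-D3(BJ)/def2-SVP, gave the barrier at ωB97M-V/def2-TZVP to within 1.1 kcal/mol: on a next step of the class computed alike allow for that much. On this step itself 9.8 kcal/mol with the median added gives 8.6 kcal/mol, 1.1 kcal/mol from the 7.5 kcal/mol at ωB97M-V/def2-TZVP: within that allowance; taken as it is, the barrier at B3LYP-D3(BJ)/def2-SVP misses that at ωB97M-V/def2-TZVP by 2.3 kcal/mol; this step is itself among the 44 steps counted.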